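Student: How high is the barrier for opening this four-membered ring, and how much does the number depend on the level of theory?

Tutor: Start with the bonds, and read them off the drawing: `C[C@@:6]1(C2CC2)[CH:1]=[CH:7][C:4]1=O>>C/[C:6](C1CC1)=[CH:1]/[CH:7]=[C:4]=O`. One bond breaks, C4-C6, and none is drawn as forming. The ring as drawn has four atoms, C6, C1, C7 and C4; C6 carries the methyl and cyclopropyl groups, and C4 carries the carbonyl oxygen. C4-C7 rises to a double bond, which leaves C4 with two double bonds, one to oxygen and one to C7. C1-C6 rises to a double bond, and C7-C1 drops to a single bond. The step drawn here, read from left to right, is an electrocyclic ring opening of a cyclobutenone to a vinylketene.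

Two questions stay open. How high is the saddle point between reactant and product? And how far does that height differ from one level to the next? The saddle point and the minima on both sides were optimised at B3LYP-D3(BJ)/def2-SVP, the geometry's own level; every other level here is a single point on those geometries.

Unless something else is named, barriers are counted from the reactant at its lowest located minimum and given in electronic energy, in the gas phase, at B3LYP-D3(BJ)/def2-SVP. The ring opening costs a barrier of 27.6 kcal/mol above the reactant at its lowest located minimum, in electronic energy at B3LYP-D3(BJ)/def2-SVP in the gas phase. The whole step comes out with a reaction energy that comes to -5.7 kcal/mol between the reactant and the product, each at its lowest located minimum, in electronic energy at B3LYP-D3(BJ)/def2-SVP in the gas phase.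

Now the other levels, sorted by basis set. Begin with PBE0-D3(BJ)/def2-SVP, which keeps the basis set of the optimisation. On those geometries the calculation gives a barrier of 30.0 kcal/mol above the reactant at its lowest located minimum, in electronic energy at PBE0-D3(BJ)/def2-SVP//B3LYP-D3(BJ)/def2-SVP in the gas phase. For the whole step it gives a reaction energy that comes to -1.3 kcal/mol between the reactant and the product, each at its lowest located minimum, in electronic energy at PBE0-D3(BJ)/def2-SVP//B3LYP-D3(BJ)/def2-SVP in the gas phase. From B3LYP-D3(BJ)/def2-SVP to PBE0-D3(BJ)/def2-SVP//B3LYP-D3(BJ)/def2-SVP the barrier, counted from the reactant at its lowest located minimum, rises by 2.4 kcal/mol; both barriers are in electronic energy in the gas phase.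

The remaining two, M06-2X/6-311+G(d,p) and ωB97X-D/6-311+G(d,p), share a basis set of their own. Take them in that order. The saddle point now stands at a barrier of 30.5 kcal/mol above the reactant at its lowest located minimum, in electronic energy at M06-2X/6-311+G(d,p)//B3LYP-D3(BJ)/def2-SVP in the gas phase. The whole step has a reaction energy that comes to -4.2 kcal/mol between the reactant and the product, each at its lowest located minimum, in electronic energy at M06-2X/6-311+G(d,p)//B3LYP-D3(BJ)/def2-SVP in the gas phase. From B3LYP-D3(BJ)/def2-SVP to M06-2X/6-311+G(d,p)//B3LYP-D3(BJ)/def2-SVP the barrier, counted from the reactant at its lowest located minimum, rises by 2.9 kcal/mol; both barriers are in electronic energy in the gas phase.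

On the same geometries, the remaining level yields a barrier of 31.7 kcal/mol above the reactant at its lowest located minimum, in electronic energy at ωB97X-D/6-311+G(d,p)//B3LYP-D3(BJ)/def2-SVP in the gas phase. Reactant and product are separated by a reaction energy that comes to -2.3 kcal/mol between the reactant and the product, each at its lowest located minimum, in electronic energy at ωB97X-D/6-311+G(d,p)//B3LYP-D3(BJ)/def2-SVP in the gas phase. From B3LYP-D3(BJ)/def2-SVP to ωB97X-D/6-311+G(d,p)//B3LYP-D3(BJ)/def2-SVP the barrier, counted from the reactant at its lowest located minimum, rises by 4.1 kcal/mol; both barriers are in electronic energy in the gas phase.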